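The two partners are `N=C(N)N`, written with labels as `N[C:8](N)=[NH:4]`, and `CC(C)C`, written as `C[CH:5](C)[CH3:9]`. In the nitrogen partner the carbon C8 carries two amino groups and is doubly bonded to N4, which bears one hydrogen of its own. In the hydrocarbon, C5 is a tertiary carbon holding H5 and two unlabelled methyl groups, and its neighbour C9 is the carbon of a third methyl group, from which H9 is taken. The products are the alkene `[CH2:9]=[C:5](C)C` and the saturated triamine `N[CH:8](N)[NH2:4]`. Read off the drawings, C8-H9 forms and N4-H5 forms, while H9-C9 breaks and H5-C5 breaks. C5-C9 rises to a double bond, and C8-N4 drops to a single bond. The reacting atoms make up a ring of six atoms at the transition state.

From the structures alone, the forecaster expected both hydrogens to cross within that single ring, so that the path would pass through one transition state in one stage. The forecaster reasoned that the exchange of bonds is costly for the reactants and that the nitrogen partner would give up the delocalisation of its framework. On that footing it expected the reaction to be uphill, and it reasoned that the transition state should therefore be late. The forecaster judged that moving two hydrogens through a ring with no radical or ionic support should carry a large barrier. For the sequence, the forecaster pictured H9 as a hydride going to an electrophilic C8 and H5 as a proton going to a basic N4. It expected hydride delivery to lead, so that C8-H9 would change before N4-H5.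

Two conventions are needed for the walk along the path. On the energies, what follows is electronic energy at B3LYP-D3(BJ)/def2-SVP in the gas phase wherever nothing else is named, with each barrier counted from the complex of the two partners. On the bonds, bond orders are Wiberg bond orders in the IAO basis.

The place to begin is the reactant end of the stretch, with attention on the positions of the two hydrogens relative to C8 and N4. In the calculation, 1% into the stretch of the path in which the bonds change, the electronic energy at B3LYP-D3(BJ)/def2-SVP in the gas phase stands at 24.3 kcal/mol above the complex of the two partners; C8-H9 is 2.14 Å long (bond order 0.02), N4-H5 is 1.72 Å long (0.09), H9-C9 is 1.10 Å long (0.95), H5-C5 is 1.10 Å long (0.84).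

The next thing to look at is the top of the profile, again through the same four bonds to hydrogen. There, 58% into that stretch the energy stands at 63.9 kcal/mol; C8-H9 is 1.46 Å long (bond order 0.37), N4-H5 is 1.15 Å long (0.64), H9-C9 is 1.29 Å long (0.57), H5-C5 is 1.55 Å long (0.27). On the location of this point, the blind forecast that the transition state would be late does not hold: judged by how far the bond changes have come, the transition state is central.

The form of the profile comes next. The forecast that the path would run in one stage holds: the path runs in one stage. Regarding the sequence of the two new bonds to hydrogen, the forecast that C8-H9 would change before N4-H5 along the path has the numbers leaning against it: they put N4-H5 ahead, though not by enough on every measure for a firm call. At the saddle point itself a statement is available: at the transition state, C8-H9 is less advanced than N4-H5.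

What remains is the height of the climb. The optimised path has a barrier in electronic energy above the complex of the two partners at B3LYP-D3(BJ)/def2-SVP in the gas phase that comes to 63.9 kcal/mol. A single-point evaluation on the same geometries yields a barrier in electronic energy above the complex of the two partners at ωB97M-V/def2-TZVP//B3LYP-D3(BJ)/def2-SVP in the gas phase that comes to 72.7 kcal/mol. As to the height, the blind forecast of 58.0 kcal/mol for the barrier in electronic energy above the complex of the two partners at B3LYP-D3(BJ)/def2-SVP in the gas phase lies 5.9 kcal/mol under the calculated value.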